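Which bonds have to break in `CC[n:9]1[n:8][c:6](-c2cccc(F)c2)[o:3][c:1]1=O>>CC[N-:9][N+:8]#[C:6]c1cccc(F)c1.O=[C:1]=[O:3]`, and what does the barrier of this step say for a further step of its class?

The step drawn here, read from left to right, is a loss of carbon dioxide from a 1,3,4-oxadiazol-2(3H)-one to a nitrile imine.

Two bonds have to break, C6-O3 and N9-C1, and no pair of atoms that stands unbonded in the reactant becomes bonded in the products. The reactant `CC[n:9]1[n:8][c:6](-c2cccc(F)c2)[o:3][c:1]1=O` is a neutral five-membered ring that runs from C1 through O3, C6, N8 and N9 and back to C1, drawn with C6 doubly bonded to N8. C1 is the carbonyl carbon: it holds an oxygen outside the ring by a double bond and is singly bonded to O3 and N9. C6 carries a phenyl ring with a fluorine atom at a meta position, N9 carries an ethyl group, and N8 has no substituent. Cutting C6-O3 and N9-C1 takes C1, O3 and the carbonyl oxygen out of the ring as one unit. That unit is `O=[C:1]=[O:3]`, where C1-O3 rises to a double bond and C1 bears two double bonds to oxygen. The other product, `CC[N-:9][N+:8]#[C:6]c1cccc(F)c1`, is an open chain: C6-N8 rises to a triple bond, N8 bears a formal positive charge, and N9, bonded to the ethyl group and N8, bears a formal negative charge.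

Both barriers count from the reactant at its lowest located minimum, at B3LYP-D3(BJ)/def2-SVP, with geometries and harmonic frequencies of that level, as an ideal gas at 298.15 K and 1 atm; in this class one molecule passes through the saddle point. Three terms lead from the electronic barrier to the free energy of activation: zero-point energy, thermal enthalpy, and minus the temperature times the entropy, each as a change. This step's barrier is 55.2 kcal/mol in electronic energy and 50.6 kcal/mol in free energy: a correction of -4.6 kcal/mol. 92 steps of the class are counted: their median correction is -5.0 kcal/mol, and four of five run from -5.7 kcal/mol to -4.2 kcal/mol; this step's correction lies inside that range. The rule to carry over: electronic barrier less 5.0 kcal/mol gives the barrier in free energy, within 0.8 kcal/mol for at least four in five counted steps. Applied here the rule yields 50.2 kcal/mol, the calculation 50.6 kcal/mol; that leaves 0.4 kcal/mol, which is inside the margin.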